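Let us begin with what the forecaster had in front of it: the two structures, the list of bonds that change, the level, the medium and the question asked, and no number from the calculation at all. We write down what it saw: `Clc1ccc(-c2ccc[c:4]([N:3]=[N+:2]=[N-:7])[n:6]2)cc1>>Clc1ccc(-c2ccc[c:4]3[n:3][n:2][n:7][n:6]23)cc1`. Take the left side. A six-membered pyridine ring carries two substituents, and they flank the ring nitrogen N6. On one side of N6 stands C4, which bears the azide chain, with N3 attached to C4, N2 in the middle and N7 at the free end. On the other side of N6 stands a ring carbon bearing the chlorophenyl group. Now the right side. There a five-membered ring of four nitrogens and one carbon is fused to the six-membered ring. The new bond that closes it is N6-N7, and no bond breaks in this step. What nobody at this board can read off the drawings is how high the climb is, how long N6-N7 is at the saddle point, or what the transition state looks like.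

As drawn, from left to right, this step is an azide-tetrazole ring closure.

The forecaster pictured the lone pair of N6 swinging onto N7, with the azide chain losing its linear shape. It reasoned that the cost would lie mainly in bending the chain and in bringing it into the arrangement that the closure requires. The forecaster argued that the azide on C4 would give up some conjugation with the ring as it bends. The chloro group should drain a little density from the two rings and make N6 slightly less nucleophilic, but that effect should be small. The forecaster inferred a single figure for the barrier in electronic energy from this. For the transition state the forecaster expected N6-N7 to be still long, since N7 should need to approach only so far before the electron shift would take over. It inferred a figure for that distance too. The azide should be substantially bent by that point, and the forecaster concluded that the transition state would be central.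

We turn to the calculation now. What follows is electronic energy at ωB97M-V/def2-TZVP on geometries from B3LYP-D3(BJ)/def2-SVP in the gas phase wherever nothing else is named, with each barrier counted from the minimum at the reactant end of the path. We look at the surroundings of the molecule, two solvents with two continuum models each. Going from the gas phase to a conductor-like polarizable continuum model of acetonitrile at B3LYP-D3(BJ)/def2-SVP, in electronic energy, lowers the barrier, counted from the reactant at its lowest located minimum, by 1.3 kcal/mol. With the other model of that solvent, going from the gas phase to the SMD (solvation model based on density) continuum model of acetonitrile at B3LYP-D3(BJ)/def2-SVP, in electronic energy, lowers the barrier, counted from the reactant at its lowest located minimum, by 2.0 kcal/mol. For the second solvent, going from the gas phase to a conductor-like polarizable continuum model of toluene at B3LYP-D3(BJ)/def2-SVP, in electronic energy, moves the barrier, counted from the reactant at its lowest located minimum, by 0.6 kcal/mol, which counts as about the same. With its other model, going from the gas phase to the SMD (solvation model based on density) continuum model of toluene at B3LYP-D3(BJ)/def2-SVP, in electronic energy, lowers the barrier, counted from the reactant at its lowest located minimum, by 1.2 kcal/mol.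

How high is the climb itself, across five treatments of the same geometries? On the geometries optimised at B3LYP-D3(BJ)/def2-SVP, the saddle point's and those of the minima on both sides, the barrier in electronic energy above the minimum at the reactant end of the path in the gas phase comes to 20.8 kcal/mol at B3LYP-D3(BJ)/def2-SVP, 20.9 kcal/mol at M06-2X/6-31G(d), 23.3 kcal/mol at M06-2X/def2-TZVP, 22.3 kcal/mol at ωB97X-D/def2-SVP and 19.9 kcal/mol at ωB97M-V/def2-TZVP. The blind forecast of 22.0 kcal/mol for the barrier in electronic energy above the minimum at the reactant end of the path at ωB97M-V/def2-TZVP//B3LYP-D3(BJ)/def2-SVP in the gas phase came out 2.1 kcal/mol too high.

And the overall step? It carries a reaction energy of -2.6 kcal/mol in electronic energy between the minima at the two ends of the path at ωB97M-V/def2-TZVP//B3LYP-D3(BJ)/def2-SVP in the gas phase. As for the course of the path, the path runs in one stage.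

Now the new bond. The saddle point has N6-N7 measuring 1.97 Å at the transition state. The forecast of 2.05 Å for N6-N7 came out 0.08 Å too long, which counts as a hit. The closed ring has N6-N7 measuring 1.36 Å at the product end of the path.

One convention comes next, for the electrons. Bond orders are Wiberg bond orders in the IAO basis and charges are IAO charges, at B3LYP-D3(BJ)/def2-SVP. The three bonds on our list show a bond order of 0.47 for N6-N7 at the transition state, a bond order of 1.18 for C4-N3 and a bond order of 2.06 for N2-N7. On the ring side of the closure we have a charge of -0.33 e on N6 at the reactant end of the path, and then a charge of -0.19 e on N6 at the transition state. On the chain side we have a charge of -0.14 e on N7 at the reactant end of the path, and then a charge of -0.09 e on N7 at the transition state.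

How far has the new bond come? N6-N7 has made 39% of its change in bond order. What of the look of the transition state as a whole? The blind forecast that the transition state would be central does not hold: this is an early transition state.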